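The bonds to make and break, read off `CCOC(=O)c1ccc([CH2:2][c:7]2[n:9][o:4][c:6](=O)[o:3]2)cc1>>CCOC(=O)c1ccc([CH2:2][N:9]=[C:7]=[O:3])cc1.O=[C:6]=[O:4]`: C2-N9 is the new bond, while C2-C7, N9-O4 and C6-O3 are lost. The step drawn here, read from left to right, is a loss of carbon dioxide from a dioxazolone to an isocyanate (the Lossen type).

Left-hand side: one molecule with two rings. A benzene ring carries an ethyl ester group at one carbon and, para to it, a methylene group. That methylene carbon is C2, bonded to its two hydrogens, the aryl carbon and one further partner. The second ring has five members: one nitrogen, two oxygens and two carbons. C2 is attached to this ring at C7. Reading round from C7, the ring atoms are N9, O4, C6 and O3, and O3 closes the ring at C7. C7 bears N9 by a double bond and O3 by a single bond. C6 is a carbonyl carbon: it carries an unlabelled oxygen outside the ring and is flanked by O4 and O3.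

Right-hand side: two molecules. The aryl ester now ends in an isocyanate group: C2 is bonded to N9, N9 is double-bonded to C7, and C7 is double-bonded to O3. C7-O3 rises to a double bond. The other molecule is carbon dioxide, with C6 double-bonded to O4 and to the unlabelled oxygen. O4-C6 rises to a double bond. C2 passes from C7 to N9, the ring neighbour of C7.

One set of geometries, optimised at B3LYP-D3(BJ)/def2-SVP, serves both levels; reaction energies are differences between the separate, relaxed molecules of the two sides; the energies are electronic, in the gas phase. This step's reaction energy is -37.2 kcal/mol at M06-2X/def2-TZVP and -35.4 kcal/mol at ωB97M-V/def2-TZVP; that is a shift of +1.8 kcal/mol. Among the 256 steps counted for this class, the median shift is +1.6 kcal/mol and eight of ten fall between +1.4 kcal/mol and +1.9 kcal/mol; among those counted, this step lies inside that span. As to a further step of the class, the class's rule gives that step's reaction energy at ωB97M-V/def2-TZVP as the one at M06-2X/def2-TZVP plus 1.6 kcal/mol; 0.3 kcal/mol is the margin (how far that span reaches from its median); the margin tells how well the one level can stand in for the other in this class, not how accurate either is. Worked on this step, -37.2 kcal/mol plus 1.6 kcal/mol makes -35.6 kcal/mol, where ωB97M-V/def2-TZVP gives -35.4 kcal/mol; the difference, 0.2 kcal/mol, is inside the margin.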